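`C=[CH:3][CH:11]=[C:8]=O.C[CH:9]=O>>C=[CH:3][C:8](=O)[CH2:11][C:9](C)=O` is the first reaction. Its named atoms sit in a ketene and in an aldehyde. In the ketene, C8 is the carbon that bears the oxygen, and it is double-bonded both to that oxygen and to C11. C11 is the neighbouring ketene carbon; it carries one hydrogen and a single bond to C3. C3 is the inner carbon of a vinyl group, with one hydrogen of its own and a double bond to a methylene end. In the aldehyde, C9 is the carbonyl carbon, bonded to a methyl group and to its oxygen, and H9 is the aldehyde hydrogen on C9.

Three bonds form and two break. C8-C3 forms and C11-C3 breaks, so the vinyl group moves from C11 to C8. C11-H9 forms and C9-H9 breaks, so H9 moves from C9 to C11. C11-C9 forms, and the aldehyde carbon is now tied to C11. C11-C8 drops to a single bond. The ketene unit is gone from the drawing of the product. In its place C8 is a ketone carbon bearing the vinyl group, C9 is a ketone carbon bearing the methyl group, and C11 is a methylene carbon between them, with the former H9 as one of its two hydrogens. The carbon-carbon double bond of the vinyl group is drawn on both sides of the arrow, and the oxygens on C8 and C9 stay where they were.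

`OC[C:2]#[N:5].[H]/N=[CH:4]/[O:7]C>>[H]/N=[CH:4]/[N:5]=[C:2](/CO)[O:7]C` is the second reaction. Its named atoms sit in a compound with a cyano group and in a compound with a carbon-nitrogen double bond. C2 is the carbon of the cyano group and N5 is its nitrogen, the two joined by a triple bond. C2 is also bonded to a methylene group that carries a hydroxyl group. In the partner, C4 bears one hydrogen, a double bond to a nitrogen with a hydrogen on it, and a single bond to O7. O7 is the oxygen of a methoxy group, so it links C4 to a methyl group.

Two bonds form and one breaks. N5-C4 forms, which ties the cyano nitrogen to C4. C4-O7 breaks and C2-O7 forms, so the methoxy group moves from C4 to C2. C2-N5 drops to a double bond. The named atoms C2, N5, C4 and O7 are the reacting atoms, and at the transition state they form a ring of four atoms. In the product N5 stands between C4 and C2 in an open chain. C4 still has its hydrogen and its double bond to the outer nitrogen, while C2 bears the methoxy group, the methylene group with its hydroxyl, and the double bond to N5.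

The two drawings have features in common. In each, a group moves from one carbon to another: the vinyl group in the first reaction, the methoxy group in the second reaction. In each, a reactant's ketene unit or triple bond ends with a bond of reduced order, and each product is an open chain. The drawings part in other respects. The first product bears two ketone groups and a vinyl group, while the second product bears a methoxy group and a hydroxyl group on a chain with two carbon-nitrogen double bonds. The bonds that form and break in the first reaction are carbon-carbon bonds and bonds to hydrogen; those of the second reaction are carbon-nitrogen and carbon-oxygen bonds.

Side by side, in the first reaction a hydrogen is among the atoms whose bonds form or break, in the second reaction none is; both start from two molecules and end as one; the two are paired because their electronic barriers lie within 5.0 kcal/mol, their heavy atoms within three, they share no molecule and are not of one class.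

Each barrier is counted from the separated molecules; all stand at ωB97M-V/def2-TZVP on geometries from B3LYP-D3(BJ)/def2-SVP in the gas phase. A frequency calculation at B3LYP-D3(BJ)/def2-SVP gives the zero-point and thermal terms; the temperature is 298.15 K. The barrier of the first reaction, kind by kind, in kcal/mol: 68.1 (electronic energy), 66.6 (with zero-point energy), 66.6 (enthalpy), 76.9 (free energy, harmonic, 1 atm), 75.9 (free energy, low modes after Grimme, 1 M). From electronic energy to free energy, the second reaction's barrier in kcal/mol reads 68.3 (electronic energy), 67.8 (zero-point energy added), 67.3 (enthalpy), 79.8 (free energy, harmonic, 1 atm), 78.2 (free energy, low modes after Grimme, 1 M). At 298.15 K a move of the standard state from 1 atm to 1 M takes 1.9 kcal/mol (RT ln 24.46) off both free-energy barriers: two molecules become one saddle point in each reaction. The low modes' treatment after Grimme moves the first reaction's barrier by +0.9 and the second's by +0.3 kcal/mol in the last step, apart from the standard state.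

In electronic energy the two barriers lie within 1.0 kcal/mol of each other; in free energy (low modes after Grimme, 1 M) the second reaction's is the higher by 2.3 kcal/mol. Step by step, the first reaction's barrier less the second's changes by -1.0 with zero-point energy, by +0.5 on the way to enthalpy, by -2.2 on the way to free energy and by +0.6 kcal/mol in the last step: together -2.1 kcal/mol, from -0.2 kcal/mol in electronic energy to -2.3 kcal/mol in free energy (low modes after Grimme, 1 M); a plus raises the first reaction's barrier against the second's. Of the four steps the step to free energy moves the gap most; among pairs of this kind (a hydrogen at the changing bonds in one reaction alone; both from two molecules to one) chosen as this one is, computed alike, in which one step leads at all, it is that step in 42 of every 100; the step to free energy and the last step pull against each other. From enthalpy to free energy (harmonic, 1 atm) the second reaction's barrier shifts by +12.5 and the first reaction's by +10.3 kcal/mol; 2.2 kcal/mol lies between the two steps, and the higher one is the second reaction's. The first reaction's step from enthalpy to free energy (harmonic, 1 atm), +10.3 kcal/mol, by its parts: +10.7 from translation, +5.2 from rotation, -5.6 kcal/mol from vibrations. Of the second reaction's step of +12.5 kcal/mol from enthalpy to free energy (harmonic, 1 atm), translation gives +10.7, rotation +5.7, the vibrations -3.9 kcal/mol. Of the two parts of this step, only in the vibrations do the two reactions differ by more than 0.5 kcal/mol: by 1.7 kcal/mol; not in the motion of whole molecules (translation and rotation); the larger of the two differences comes from the vibrations in 17 of 100 pairs of this kind in which this step leads. As in 67 of 100 pairs of this kind, the reaction with a hydrogen among the atoms whose bonds form or break has the lower zero-point step; this share is counted over all pairs of the kind, and asks only which zero-point step is the lower.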